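Bonds to make in `C/[N+:7]([CH2-:3])=[CH:9]/C#N.C[Se][CH:1]=[CH2:6]>>C[Se][C@H:1]1[C@@H:9](C#N)[N:7](C)[CH2:3][CH2:6]1`: C9-C1 and C3-C6, with none to break outright. The step drawn here, read from left to right, is a 1,3-dipolar cycloaddition of an azomethine ylide to an alkene.

The ylide is `C/[N+:7]([CH2-:3])=[CH:9]/C#N`. Its N7 carries a formal positive charge and a methyl group, and it is joined to C3 by a single bond and to C9 by a double bond. C3 is a methylene end with a formal negative charge. C9 bears one hydrogen and the cyano group. So the two carbon ends of the ylide are C3 and C9, with N7 between them.

The alkene is `C[Se][CH:1]=[CH2:6]`, a vinyl selenide. C1 bears one hydrogen and the methylselanyl group, attached through selenium, and C6 is the bare methylene end.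

Pairing the ends as drawn: C9 bonds to C1, which joins the carbon with the cyano group to the carbon with selenium. C3 bonds to C6, which joins the two methylene ends. C1-C6 drops to a single bond, and so does N7-C9.

The product is `C[Se][C@H:1]1[C@@H:9](C#N)[N:7](C)[CH2:3][CH2:6]1`. New in it is a five-membered ring, a pyrrolidine, made of N7, C3, C6, C1 and C9. It carries no formal charges, and N7 is now a neutral tertiary amine nitrogen that still bears its methyl group. C3 and C6 are ring methylenes, C1 bears hydrogen and the selenium group, and C9 bears hydrogen and the cyano group. C1 and C9 are drawn as stereocentres.

Electronic energies in the gas phase, barriers from the complex of the two partners; both levels on geometries from B3LYP-D3(BJ)/def2-SVP. The transition state computed for this step is the exo one. Counted from the separated molecules this step's barrier at B3LYP/def2-SVP is 8.4 kcal/mol: the two first bind to a complex 1.4 kcal/mol below them, and it is from that complex that the climb to the saddle point starts; so the barriers here count from it. Keep basis-set superposition in mind: with a double-zeta basis, partners that sit close use each other's basis functions, so the complex and the saddle point both come out a few kcal/mol too low relative to the separated molecules. 9.8 kcal/mol at B3LYP/def2-SVP, 7.0 kcal/mol at B3LYP-D3(BJ)/def2-SVP: this step's barrier moves by -2.8 kcal/mol between the two. Over 308 steps of the class, computed alike, that change has a median of -2.1 kcal/mol; its middle eight tenths run from -3.2 kcal/mol to -1.3 kcal/mol: this step lies inside that span. The barrier at B3LYP/def2-SVP with the class's median added came within 1.1 kcal/mol of the barrier at B3LYP-D3(BJ)/def2-SVP in eight of ten or more of these steps: allow for as much on a next step of the class. This step's own sum, 7.7 kcal/mol, misses its barrier at B3LYP-D3(BJ)/def2-SVP by 0.7 kcal/mol: within the allowance; taken as it is, the barrier at B3LYP/def2-SVP misses that at B3LYP-D3(BJ)/def2-SVP by 2.8 kcal/mol; this step is itself among the 308 steps counted.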